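What stands where, from the drawing: `Br[c:6]1[cH:4][cH:8]o[cH:3]1.c1ccc(/[CH:7]=[N:1]/c2ncco2)cc1>>Br[C:6]1=[CH:4][C@@H:8]2O[C@H:3]1[N:1](c1ncco1)[C@H:7]2c1ccccc1`. In the bromofuran, C3 and C8 are the two ring carbons next to the oxygen, and the bromine stands on C6, right beside C3. In the imine, C7 carries the phenyl group and N1 carries the oxazolyl ring. Two bonds form, C8-C7 and C3-N1. C7-N1 drops to a single bond, as do C8-C4 and C6-C3, and C4-C6 rises to a double bond.

As drawn, from left to right, this step is a hetero-Diels-Alder reaction of a diene with a heterodienophile.

The forecaster reasoned that a furan should be a reluctant diene because its ring delocalization must be given up. It assumed the imine to be a mediocre partner with no acid or metal to polarize it. The forecaster expected the oxazolyl ring on N1 and the phenyl group on C7 to give only mild activation. It expected a barrier typical of furans with weakly activated partners. For the energy of the whole step, the forecaster reasoned that two new sigma bonds would replace two pi bonds. It expected the lost ring delocalization and a relatively weak new C3-N1 bond to limit the gain, and it guessed a mildly downhill step.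

First the convention: unless something else is named, an energy here is an electronic energy at ωB97M-V/def2-TZVP on geometries from B3LYP-D3(BJ)/def2-SVP in the gas phase and a barrier is counted from the separated molecules. For this step the calculation arrives at a 20.8 kcal/mol barrier at ωB97M-V/def2-TZVP//B3LYP-D3(BJ)/def2-SVP in the gas phase, in electronic energy, above the separated molecules. The blind forecast of 28.0 kcal/mol for the barrier in electronic energy above the separated molecules at ωB97M-V/def2-TZVP//B3LYP-D3(BJ)/def2-SVP in the gas phase lies 7.2 kcal/mol over the calculated value.

Now the ladder of energy kinds, same saddle point, same zero. The first rung is a 21.7 kcal/mol barrier at ωB97M-V/def2-TZVP//B3LYP-D3(BJ)/def2-SVP in the gas phase, in electronic energy with zero-point energy, above the separated molecules. Then comes a 21.2 kcal/mol barrier at ωB97M-V/def2-TZVP//B3LYP-D3(BJ)/def2-SVP in the gas phase, in enthalpy, above the separated molecules. The free-energy rung opens with a 35.8 kcal/mol barrier at ωB97M-V/def2-TZVP//B3LYP-D3(BJ)/def2-SVP in the gas phase, in free energy (harmonic, 1 atm), above the separated molecules. Changing the treatment of the low modes brings a 36.6 kcal/mol barrier at ωB97M-V/def2-TZVP//B3LYP-D3(BJ)/def2-SVP in the gas phase, in free energy (low modes after Grimme, 1 atm), above the separated molecules.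

Last rung, the standard state. A standard state for dissolved molecules refers each species to a fixed concentration of a mole per litre instead of a fixed pressure. The harmonic version then stands at a 33.9 kcal/mol barrier at ωB97M-V/def2-TZVP//B3LYP-D3(BJ)/def2-SVP in the gas phase, in free energy (harmonic, 1 M), above the separated molecules. Its low-mode counterpart is a 34.7 kcal/mol barrier at ωB97M-V/def2-TZVP//B3LYP-D3(BJ)/def2-SVP in the gas phase, in free energy (low modes after Grimme, 1 M), above the separated molecules.

Next question: where does the count start? The complex of the two partners is the other zero on offer. From there the calculation has a 27.5 kcal/mol barrier at ωB97M-V/def2-TZVP//B3LYP-D3(BJ)/def2-SVP in the gas phase, in electronic energy, above the complex of the two partners. The free-energy counterpart from that zero is a 29.8 kcal/mol barrier at ωB97M-V/def2-TZVP//B3LYP-D3(BJ)/def2-SVP in the gas phase, in free energy (low modes after Grimme, 1 atm), above the complex of the two partners. At the geometry level the two zeros compare like this: counted from the complex of the two partners the barrier in electronic energy at B3LYP-D3(BJ)/def2-SVP in the gas phase is 8.5 kcal/mol higher than counted from the separated molecules. One caution: in a basis of this size each partner borrows the other's basis functions once the two are close, which lowers the complex and the transition state by a few kcal/mol against the separated molecules (basis-set superposition).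

Where the step leads. The step has a reaction energy of -5.5 kcal/mol at ωB97M-V/def2-TZVP//B3LYP-D3(BJ)/def2-SVP in the gas phase, in electronic energy, between the separate, relaxed molecules of the two sides. The blind forecast of -6.0 kcal/mol for the reaction energy in electronic energy between the separate, relaxed molecules of the two sides at ωB97M-V/def2-TZVP//B3LYP-D3(BJ)/def2-SVP in the gas phase lies 0.5 kcal/mol under the calculated value and counts as a hit. The path has a reaction energy of 1.2 kcal/mol at ωB97M-V/def2-TZVP//B3LYP-D3(BJ)/def2-SVP in the gas phase, in electronic energy, between the minima at the two ends of the path. The same path carries a reaction energy of 8.1 kcal/mol at B3LYP-D3(BJ)/def2-SVP in the gas phase, in electronic energy, between the minima at the two ends of the path.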